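Start with the drawing, `CC(=O)[C:8]#[N+:4][O-:6].FC(F)(F)[C:2]#[CH:9]>>CC(=O)[c:8]1[n:4][o:6][c:2](C(F)(F)F)[cH:9]1`, and read off what sits on the reacting atoms. As drawn, from left to right, this step is a 1,3-dipolar cycloaddition of a nitrile oxide to an alkyne. What do you see in the nitrile oxide on the left? An acetyl group stands on C8, its carbonyl carbon bonded directly to that atom, and a triple bond joins C8 to N4. N4 carries a formal plus charge and O6 a formal minus charge. And the partner? It is a terminal alkyne: C2 bears the trifluoromethyl group, C9 bears a hydrogen, and a triple bond joins the two. Now look at the right-hand side, where one molecule stands, an isoxazole with a ring of five atoms and no formal charges. Which atoms make up that ring? C8, N4, O6, C2 and C9, three from the nitrile oxide and two from the alkyne. Which bonds are new there? Two: C8-C9 forms between the acetyl-bearing carbon and the hydrogen-bearing carbon, and O6-C2 forms between the oxygen and the carbon that bears the trifluoromethyl group. And what has gone? Neither triple bond of the left side stands on the right: C8-N4 and C9-C2 are drawn there as ring bonds. The level is B3LYP-D3(BJ)/def2-SVP in the gas phase, for geometries and harmonic frequencies too; both reaction energies are differences between the separate, relaxed molecules of the two sides, product side less reactant side; the class is one in which two molecules become one. A correction of +4.6 kcal/mol leads from this step's reaction energy of -85.7 kcal/mol in electronic energy to -81.1 kcal/mol with zero-point energy. The correction is a change in zero-point energy, the energy that every vibration keeps even at absolute zero: two molecules end as one, so free motion has turned into further vibrations, and the product side holds more zero-point energy. Over all 22,029 computed steps in which two molecules become one, whatever their class, none larger than 28 non-hydrogen atoms, the median of the corrections is +4.5 kcal/mol and four in five fall between +3.4 kcal/mol and +5.6 kcal/mol; for a step whose class is not counted, that gives: electronic reaction energy plus 4.5 kcal/mol, margin 1.1 kcal/mol. That count is mostly of cycloadditions, though, and a whole class of any kind can lie outside its margin. +4.7 kcal/mol is the median correction of 231 counted steps of this one class; four in five of them lie from +3.9 kcal/mol to +5.1 kcal/mol; this step's own correction lies inside that range. To estimate the reaction energy with zero-point energy of a further step of this class, add 4.7 kcal/mol to its electronic reaction energy and allow 0.8 kcal/mol (how far that range reaches from its median); a margin here is on the correction alone, not on the reaction energy's own accuracy. Worked on this step, the rule by the count of molecules gives -81.2 kcal/mol; computed: -81.1 kcal/mol; 0.1 kcal/mol apart, inside the count's margin of 1.1 kcal/mol. The class's rule, worked likewise: -85.7 kcal/mol plus 4.7 kcal/mol gives -81.0 kcal/mol, 0.1 kcal/mol from the computed -81.1 kcal/mol, inside the class's margin of 0.8 kcal/mol; the two estimates are equally close.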